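Right, the structures. `C/[N+:9]([O-:1])=[CH:2]/c1ccccc1Cl.[CH2:6]=[S:8]>>C[N:9]1[O:1][CH2:6][S:8][C@@H:2]1c1ccccc1Cl` I start on the left. N9 carries a methyl group, a formal positive charge and O1, and O1 carries a formal negative charge. C2 is double-bonded to N9. C2 also bears one hydrogen and a benzene ring, and that ring has a chlorine on the carbon next to the point of attachment. So the reacting part of this molecule is a chain of three atoms: O1, N9, C2. Now the partner. C6 is a methylene end, double-bonded to S8, and S8 has no other neighbour. The reacting unit here has two atoms.

The step drawn here, read from left to right, is a 1,3-dipolar cycloaddition of a nitrone to a thiocarbonyl group.

Now the bookkeeping, read from the right-hand side. Two bonds form: C2-S8 and O1-C6. So the carbon end of the chain meets sulfur, and the oxygen end meets the methylene end. C2-N9 drops to a single bond. S8-C6 drops to a single bond. The product as drawn has a ring of five atoms and carries no formal charges. C2 now bears S8, N9, the hydrogen and the chlorinated ring, and it is drawn as a defined stereocentre. N9 keeps its methyl group. That settles what the drawing can tell me.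

The rest needs numbers, and numbers need a convention. What follows is electronic energy at B3LYP-D3(BJ)/def2-SVP in the gas phase, with each barrier counted from the complex of the two partners, wherever nothing else is named. By bond order is meant the Wiberg bond order in the IAO basis, by charge the IAO charge.

I take C2-S8 and O1-C6 and put them on the path. At 2% of the stretch of the path in which the bonds change, the electronic energy at B3LYP-D3(BJ)/def2-SVP in the gas phase is 0.7 kcal/mol above the complex of the two partners, with C2-S8 at 2.86 Å (bond order 0.09), O1-C6 at 2.39 Å (0.16).

Where does the transition state lie? 38% of the stretch of the path in which the bonds change lies before the transition state. How high does it stand? The calculation gives a barrier of 2.7 kcal/mol in electronic energy above the complex of the two partners at B3LYP-D3(BJ)/def2-SVP in the gas phase. Beside it stands a barrier of 3.4 kcal/mol in electronic energy above the complex of the two partners at ωB97M-V/def2-TZVP//B3LYP-D3(BJ)/def2-SVP in the gas phase. How far have the bond changes come there? Judged by how far the bond changes have come at the transition state, 32% on average (under 40% early, over 60% late), the transition state is early; the per cent of the stretch says where it lies on the way, which is another measure. I note the shape of the profile and move on. The path has a single stage.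

I go on along the path and read C2-S8 and O1-C6 once more. At 74% of the stretch of the path in which the bonds change, the electronic energy at B3LYP-D3(BJ)/def2-SVP in the gas phase is 5.8 kcal/mol below the complex of the two partners, with C2-S8 at 2.29 Å (bond order 0.61), O1-C6 at 1.51 Å (0.86). From the point at 74% of that stretch the energy has 10.5 kcal/mol yet to fall to the minimum at the product end of the path. The step has a reaction energy that comes to -16.3 kcal/mol in electronic energy between the minima at the two ends of the path at B3LYP-D3(BJ)/def2-SVP in the gas phase. For steps of this kind the more reliable ωB97M-V/def2-TZVP puts the reaction energy about 7 kcal/mol lower than B3LYP-D3(BJ)/def2-SVP does, which would make it about -23 kcal/mol for this step.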